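Which number is "the barrier" of this step, when several are quoted for one saddle point?

Let us look at the structures before any number: `Clc1cc2c(cc1)c(c(n2C)C(=O)OCC)[CH:1]=[O:9].[C@H]1([C:11]([OH:4])=O)[N:6]([C:8]2=[CH:5]CCCC2)CCC1>>c1(cc2n(c(c([C@@H:1]([C@H:5]3CCCC/[C:8]3=[N+:6]3/[C@H]([C:11](=O)[O-:4])CCC3)[OH:9])c2cc1)C(=O)OCC)C)Cl`. In the substrate, the aldehyde carbon C1 carries O9 and sits on a ring, next to the ring carbon that bears the ester group. In the cyclohexanone proline enamine, C5 is double-bonded to C8, and C8 carries the ring nitrogen N6. The carboxylic acid group stands on the ring carbon beside N6, with H4 on O4. Between the two sides, C1-C5 forms, O9-H4 forms and H4-O4 breaks. C8-C5 falls to a single bond, N6-C8 becomes double and C1-O9 becomes a single bond. In the product, N6 bears a positive formal charge and O4 a negative one. The step is an addition of a proline enamine to an aldehyde.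

Two things are open. How high does the saddle point stand in each kind of energy? And how does the answer shift with the zero of the count?

For the numbers, one convention: gas-phase electronic energy is meant, counted from the separated molecules, except where stated. Energies and coordinates were obtained with a neural network potential named OrbMol v2. Read that way, the calculation gives the step a 4.1 kcal/mol barrier above the isolated molecules, in electronic energy. The path was followed from a single starting conformer.

Now go on to the next kind of energy on hand, free energy. The treatment of low modes after Grimme gives each vibration an entropy between that of a harmonic oscillator and that of a free rotor, closer to the rotor the softer the vibration, while zero-point energy and enthalpy stay harmonic. For the same saddle point, the free energy comes out as a 20.4 kcal/mol barrier above the isolated molecules, in free energy (298 K, 1 atm, Grimme's treatment of low modes). Free energy in place of electronic energy raises the barrier from the separated molecules by 16.3 kcal/mol.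

Then the zero. The two partners can also be taken as one pair. With that zero, this step shows a 19.3 kcal/mol barrier above the complex of both partners, in electronic energy. From the partners' complex the electronic barrier is 15.2 kcal/mol higher than from the separated molecules. The free energy on this count comes to a 20.1 kcal/mol barrier above the complex of both partners, in free energy.

What remains is the product side. The step has a reaction energy of 6.0 kcal/mol between the minima at either end (counted from the reactants' complex, not from the separate molecules), in electronic energy. The potential imitates ωB97M-V in def2-TZVPD. To match DFT on similar steps, the energy of the saddle point was lowered by three tenths of a kcal/mol.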